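How far along its path does the saddle point of this step lie, and where does that stand among other steps of its kind?

Let us begin with the groups that sit on and next to the reacting atoms, and for that we need the reaction in front of us: `COc1ccccc1[C:3]1=[CH:4][CH2:2][C:7](=[O:8])[CH2:5]1>>COc1ccccc1[C:3]([CH:4]=[CH2:2])=[CH2:5].[C-:7]#[O+:8]`. The step drawn here, read from left to right, is a cheletropic loss of carbon monoxide from a cyclic ketone to a diene.

The ketone is a ring of five carbons: C3, C4, C2, C7 and C5, in that order, with C5 bonded back to C3. C7 carries the carbonyl oxygen O8 and has C2 and C5 as its two ring neighbours. Those two neighbours are methylene carbons, each with two hydrogens. C3 and C4 are joined by the double bond of the ring. C4 carries one hydrogen and stands between C3 and the methylene carbon C2. C3 carries the only substituent on the ring: a benzene ring, attached through one of its carbons, with a methoxy group on the neighbouring ortho carbon. So the aryl group sits directly on C3, one of the two alkene carbons. C5 stands between that substituted carbon and the carbonyl carbon, while C2 stands between C4, which bears only its hydrogen, and the carbonyl carbon.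

Now for the changes, as the drawing gives them. Two bonds break, C2-C7 and C5-C7, and both of them are bonds to the carbonyl carbon. No new connection between atoms appears in the drawing. The loss of those two bonds takes C7 and O8 out of the ring as one fragment, carbon monoxide, `[C-]#[O+]`, and the carbon-oxygen bond, double in the ketone, is triple in that small molecule. The four carbons left behind stay linked as an open chain, C5, C3, C4, C2. Within that chain, C4-C3 drops to a single bond. C2-C4 rises to a double bond. C3-C5 rises to a double bond. What remains is the diene `[CH2:2]=[CH:4][C:3](=[CH2:5])c1ccccc1OC`, with C2 and C5 as its two methylene ends, C4 with its hydrogen, and C3 bearing the aryl group. No bond of the aryl group or of its methoxy group is among the changes.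

What remains to ask is how far the two breaking bonds have come at the saddle point, and where that places this step beside others of its class.

Energies are electronic, at B3LYP-D3(BJ)/def2-SVP in the gas phase, counted from the minimum at the reactant end of the path; how far a bond has come means the share made of its change in Wiberg bond order between the path's two ends. 54.1 kcal/mol up to the saddle point, +31.7 kcal/mol from end to end of the path. The saddle point has C2-C7 at 2.23 Å (bond order 0.35) and C5-C7 at 2.04 Å (bond order 0.46). 58%: so far, on the mean, the two breaking bonds have come at the saddle point; over 333 steps of the class, computed alike, the median is 58%, and the middle eight tenths run from 56% to 60%: this step lies inside that span. Halved at the median of their reaction energies, +28.4 kcal/mol, these steps show a median of 57% at the saddle points of the less uphill half and of 58% in the other half: within a point of each other: in this class the two halves do not part; this step is of the more uphill half. Three classes, computed alike and ordered by their median reaction energies, each with that median and, behind it, the median of how far the bonds have come at its saddle points: a loss of carbon dioxide from a dioxazolone to an isocyanate (the Lossen type), 65 steps: -46.0 kcal/mol, 45%; a propargyl Claisen-type [3,3]-sigmatropic rearrangement to an allene, 120 steps: -24.9 kcal/mol, 38%; this step's class, 333 steps: +28.4 kcal/mol, 58%. Eight of ten or more of the steps of this step's class keep within 2 points of its median; allow for as much on a next step of the class.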